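`Clc1ccc([CH2:2]/[CH:11]=[CH:1]\[CH:5]=[CH:4]/[CH:9]=[CH2:6])cc1`

Both reactants carry a conjugated triene chain that ends in a methylene group at C6, and they differ in the group on C2: a 4-chlorophenyl group in `[CH2:6]=[CH:9]/[CH:4]=[CH:5]\[CH:1]=[CH:11]/[CH2:2]c1ccc(Cl)cc1` and a tert-butyl group in `[CH2:6]=[CH:9]/[CH:4]=[CH:5]\[CH:1]=[CH:11]/[CH2:2]C(C)(C)C`. C2 holds H2, the hydrogen that moves, and it is bonded to C11 at the head of the triene. The H2-C2 bond breaks and the H2-C6 bond forms. C2-C11, C1-C5 and C4-C9 each rise to a double bond; C11-C1, C5-C4 and C9-C6 each drop to a single bond. The varied group thus sits on an atom that loses a bond.

From the structures, the 4-chlorophenyl group would be expected to spread the unpaired character developing at C2 over its ring. The forecaster reasoned that the transition state would share in the conjugation of the product, where C2 would have its double bond beside the ring. The forecaster argued that a benzylic-type bond to hydrogen would be easier to stretch than an alkyl one. The tert-butyl group was expected to offer none of this conjugation, and its size at the reacting carbon should be a penalty. The forecaster concluded that the 4-chlorophenyl member would have the lower barrier, and it guessed a clear gap between the two.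

The level is ωB97M-V/def2-TZVP//B3LYP-D3(BJ)/def2-SVP in the gas phase and the energies are given in electronic energy, unless something else is named; a barrier is counted from the reactant at its lowest located minimum. On the order of the two members, the blind forecast that the 4-chlorophenyl member would have the lower barrier holds: the barrier in electronic energy above the reactant at its lowest located minimum at ωB97M-V/def2-TZVP//B3LYP-D3(BJ)/def2-SVP in the gas phase for the 4-chlorophenyl member, 25.1 kcal/mol, is lower than that for the tert-butyl member, 27.5 kcal/mol. The blind forecast of 4.0 kcal/mol for the gap by which the 4-chlorophenyl member would lie below the other, both barriers taken in electronic energy above the reactant at its lowest located minimum at ωB97M-V/def2-TZVP//B3LYP-D3(BJ)/def2-SVP in the gas phase, came out 1.6 kcal/mol too large, which counts as a hit. Going from the tert-butyl group to the 4-chlorophenyl group on C2, the barrier in electronic energy above the reactant at its lowest located minimum at ωB97M-V/def2-TZVP//B3LYP-D3(BJ)/def2-SVP in the gas phase of the 4-chlorophenyl member lies 2.4 kcal/mol below that of the tert-butyl member.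

Bond orders are Wiberg bond orders in the IAO basis and charges are IAO charges, at B3LYP-D3(BJ)/def2-SVP. The group stands on C2. The bonds to ask about are H2-C2 and then H2-C6. H2-C2 and H2-C6 are about equally far along at the transition state of the 4-chlorophenyl member, and H2-C2 and H2-C6 are about equally far along at the transition state of the tert-butyl member. Atom by atom, the two members are about the same in the share of its change in bond order that H2-C6 has made, the share of its change in bond order that H2-C2 has made, the charge on H2, the charge on C2 and the charge on C6, all at the transition state. As for the position along the path, the transition state is central in both members.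

At the end of the step, the former H2 sits on C6 and C2 is joined to C11 by a double bond. For that end point, the reaction energy in electronic energy between the separate, relaxed molecules of the two sides at ωB97M-V/def2-TZVP//B3LYP-D3(BJ)/def2-SVP in the gas phase for the 4-chlorophenyl member, -4.7 kcal/mol, is lower than that for the tert-butyl member, -1.9 kcal/mol. For the barriers at the level of the geometries, the barrier in electronic energy above the reactant at its lowest located minimum at B3LYP-D3(BJ)/def2-SVP in the gas phase for the tert-butyl member, 21.4 kcal/mol, is higher than that for the 4-chlorophenyl member, 18.2 kcal/mol.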